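The reactant `Fc1cc(F)cc([C:4](/[CH:9]=[CH:1]\[CH:5]=[CH2:2])=[CH2:3])c1` is an open chain of six carbons, C3, C4, C9, C1, C5 and C2, drawn with three double bonds that alternate with single bonds. C4 bears the difluorophenyl group, and its two fluorine atoms stand on ring positions that are not joined to the chain. C3 and C2 are the methylene ends. At the middle double bond, C4 and C5 are drawn on the same side. In the product `Fc1cc(F)cc([C:4]2=[CH:9][CH:1]=[CH:5][CH2:2][CH2:3]2)c1` the two ends are joined: C2-C3 forms, and a six-membered ring closes. The double bonds move by one place. C2-C5, C1-C9 and C4-C3 each drop to a single bond, while C5-C1 and C9-C4 each rise to a double bond. C4 stays part of a diene and keeps its aryl group.

From these structures the forecaster reasoned that the closure would be a single pericyclic event of six electrons. It reasoned that the new bond and the shift of the double bonds would happen in one cyclic arrangement of the six carbons. No intermediate was expected, since the forecaster thought that no separate bond has to break and that no charge has to settle anywhere. For the barrier, the forecaster argued that the triene would have to give up part of its conjugation on the way to the saddle point. It thought that the aryl group on C4 would add to this cost, and that the trade of a pi bond for a sigma bond should make the closure a release of energy. The forecaster pictured a transition state with a long C2-C3 contact and a bond alternation partly reversed, and so it expected a saddle point midway along the path.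

The path is followed from the reactant end, and two conventions apply: barriers are counted from the minimum at the reactant end of the path; unless something else is named they are given in electronic energy, in the gas phase, at B3LYP-D3(BJ)/def2-SVP; the charges are IAO charges and the bond orders are of Wiberg's kind, in the IAO basis. The quantity to watch is the distance between the two methylene ends. At the start of the stretch the ends stand apart: 1% into the stretch of the path in which the bonds change, the electronic energy at B3LYP-D3(BJ)/def2-SVP in the gas phase stands at 6.4 kcal/mol above the minimum at the reactant end of the path; C2-C3 is 2.84 Å long (bond order 0.06). The next thing to look at is the same pair of atoms at the top of the profile: 50% into that stretch the energy stands at 18.6 kcal/mol; C2-C3 is 2.27 Å long (bond order 0.42). On the location of the saddle point, the transition state lies at 50% of the stretch of the path in which the bonds change, and the blind forecast that the transition state would be central holds: judged by how far the bond changes have come, the transition state is central. The forecast that the path would run in one stage holds: the path runs in one stage. The top of the profile corresponds to an 18.6 kcal/mol barrier in electronic energy above the minimum at the reactant end of the path at B3LYP-D3(BJ)/def2-SVP in the gas phase, and single-point energies on the same geometries give a 23.2 kcal/mol barrier in electronic energy above the minimum at the reactant end of the path at ωB97M-V/def2-TZVP//B3LYP-D3(BJ)/def2-SVP in the gas phase. For the height of the climb, the blind forecast of 30.0 kcal/mol for the barrier in electronic energy above the minimum at the reactant end of the path at B3LYP-D3(BJ)/def2-SVP in the gas phase was 11.4 kcal/mol too high.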